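What does the molecule in this step do along its path, and how high is the energy it has to climb?

Start with the drawing: `C[B:3](C)[CH2:1][C:8](c1ccc(Cl)cc1)=[O:4]>>C[B:3](C)[O:4][C:8](c1ccc(Cl)cc1)=[CH2:1]`. On the left, B3 carries two methyl groups and is bonded to the methylene carbon C1. C1 is joined to the carbonyl carbon C8, which bears O4 and an aryl ring with a chlorine atom on it. On the right, B3 is bonded to O4, and C1 and C8 are joined by a double bond. B3-O4 forms and B3-C1 breaks; C1-C8 rises to a double bond and C8-O4 drops to a single bond. The two methyl groups stay on B3, and the aryl ring stays on C8. The step drawn here, read from left to right, is a 1,3-shift of boron from carbon to oxygen in an alpha-boryl ketone.

A forecaster reasoned from these structures alone. The forecaster reasoned that the empty orbital on boron should take up a lone pair of O4. That contact should drain electron density from the carbonyl and make B3-C1 willing to hand its electrons to the new carbon-carbon pi bond. B3-O4 was therefore expected to change before B3-C1. The forecaster expected the path to run in one stage. The forecaster reasoned that a strong boron-oxygen bond in place of a weaker boron-carbon bond should make the step downhill. It concluded that the transition state should be early. The forecaster guessed a value for the barrier as well.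

Now to the calculation. Barriers are counted from the minimum at the reactant end of the path; unless something else is named they are given in electronic energy, in the gas phase, at B3LYP-D3(BJ)/def2-SVP. By bond order is meant the Wiberg bond order in the IAO basis.

Take B3-O4 and B3-C1: at 25% of the stretch of the path in which the bonds change the electronic energy at B3LYP-D3(BJ)/def2-SVP in the gas phase is 4.7 kcal/mol above the minimum at the reactant end of the path, with B3-O4 at 1.90 Å (bond order 0.39), B3-C1 at 1.66 Å (0.86).

Where does the transition state lie? The transition state comes at 45% of the stretch of the path in which the bonds change. The blind forecast that the transition state would be early does not hold: judged by how far the bond changes have come at the transition state, 51% on average (under 40% early, over 60% late), the transition state is central; the per cent of the stretch says where it lies on the way, which is another measure.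

And do B3-O4 and B3-C1 change together or one after the other? B3-O4 is half changed at 40% of the stretch of the path in which the bonds change, and B3-C1 is half changed at 47% of that stretch. At the transition state, B3-C1 is less advanced than B3-O4. On the sequence, the blind forecast that B3-O4 would change before B3-C1 along the path has the numbers leaning its way: they put B3-O4 ahead, though not by enough on every measure for a firm call. As for the shape of the energy profile, the forecast that the path would run in one stage holds: the path runs in one stage.

How high is the barrier? The calculation arrives at a barrier in electronic energy above the minimum at the reactant end of the path at ωB97M-V/def2-TZVP//B3LYP-D3(BJ)/def2-SVP in the gas phase that comes to 6.9 kcal/mol. The path's own profile has a barrier in electronic energy above the minimum at the reactant end of the path at B3LYP-D3(BJ)/def2-SVP in the gas phase that comes to 8.0 kcal/mol. The blind forecast of 16.0 kcal/mol for the barrier in electronic energy above the minimum at the reactant end of the path at B3LYP-D3(BJ)/def2-SVP in the gas phase came out 8.0 kcal/mol too high.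

Back to B3-O4 and B3-C1: at 99% of the stretch of the path in which the bonds change the electronic energy at B3LYP-D3(BJ)/def2-SVP in the gas phase is 10.5 kcal/mol below the minimum at the reactant end of the path, with B3-O4 at 1.39 Å (bond order 1.08), B3-C1 at 2.84 Å (0.03). At 99% of that stretch the path is not yet at its end: the energy there lies 7.4 kcal/mol above the minimum at the product end of the path. The step comes with a reaction energy of -17.9 kcal/mol in electronic energy between the minima at the two ends of the path at B3LYP-D3(BJ)/def2-SVP in the gas phase.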